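Let us put both structures on the board and read them slowly. The reactant is `[H]/N=C\[N:6](C)[O:9][CH2:5]C` and the product is `[H]/N=C\[N+:6](C)([O-:9])[CH2:5]C`. In the reactant N6 carries three things: a methyl group, the carbon of the imine unit, and O9. O9 in turn holds C5, the methylene carbon of an ethyl group. So N6, O9 and C5 stand in a row, with O9 in the middle. In the product the ethyl group sits on N6, which now has four neighbours and a formal positive charge, and O9 keeps N6 as its only neighbour and bears the formal negative charge. The imine unit and the methyl group on N6 are drawn the same on both sides.

What has to happen is then short to say. C5-O9 breaks and C5-N6 forms, while the bond between N6 and O9 stays in place in both drawings. The ethyl group moves from one atom to its direct neighbour.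

We write the open questions next to the drawing. How high is the barrier for such a shift? Where on the path does the transition state lie? How do the lengths of the two changing bonds stand at the points we pick? Does the path run through in one go?

Two conventions are needed, and we set them down once. For the energies, barriers are counted from the minimum at the reactant end of the path; unless something else is named they are given in electronic energy, in the gas phase, at B3LYP-D3(BJ)/def2-SVP. For the bonds, by bond order is meant the Wiberg bond order in the IAO basis.

Now we walk from the reactant end. We look at C5 and its two partners, O9 on one side and N6 on the other, close to the start of the stretch: at 7% of the stretch of the path in which the bonds change the electronic energy at B3LYP-D3(BJ)/def2-SVP in the gas phase is 41.9 kcal/mol above the minimum at the reactant end of the path, with C5-N6 at 2.09 Å (bond order 0.02), C5-O9 at 1.69 Å (0.85).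

The next thing to ask is where the top of the path is. According to the calculation, the transition state comes at 65% of the stretch of the path in which the bonds change. As for its character, judged by how far the bond changes have come, the transition state is central.

How high is that top? The path's own level gives a barrier in electronic energy above the minimum at the reactant end of the path at B3LYP-D3(BJ)/def2-SVP in the gas phase that comes to 77.7 kcal/mol. A single point on the same geometry yields a barrier in electronic energy above the minimum at the reactant end of the path at ωB97M-V/def2-TZVP//B3LYP-D3(BJ)/def2-SVP in the gas phase that comes to 76.3 kcal/mol.

What about the two bonds, each taken for itself? For the bond to oxygen, C5-O9 is half changed at 53% of the stretch of the path in which the bonds change. For the bond to nitrogen, C5-N6 is half changed at 66% of that stretch. On the overall form of the profile, the path runs in one stage.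

Finally we step past the top and look at C5 again, with the same two distances and the same two bond orders in view. There, at 72% of the stretch of the path in which the bonds change the electronic energy at B3LYP-D3(BJ)/def2-SVP in the gas phase is 76.9 kcal/mol above the minimum at the reactant end of the path, with C5-N6 at 1.83 Å (bond order 0.54), C5-O9 at 1.95 Å (0.26).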